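`CC(=O)[N-:9][N+:7](C)=[CH2:4].C[C:5]#[CH:2]>>CC(=O)[N:9]1[N:7](C)[CH2:4][C:5](C)=[CH:2]1`

`CC(=O)[N-:9][N+:7](C)=[CH2:4].c1csc([C:5]#[CH:2])c1>>CC(=O)[N:9]1[N:7](C)[CH2:4][C:5](c2cccs2)=[CH:2]1`

The two reactions shown share their class: either one, taken from left to right as drawn, is a 1,3-dipolar cycloaddition of an azomethine imine to an alkyne.

The single change between the two reactions is the group on C5: a methyl group in the methyl member and, in the 2-thienyl member, a 2-thienyl group bound through the ring carbon next to sulfur. On the left-hand side of each reaction stand two molecules. One, the same in both members, is the azomethine imine: N9 carries an acetyl group and a formal negative charge, N7 carries a methyl group and a formal positive charge, and N7 is doubly bonded to the methylene carbon C4. The other is a terminal alkyne, with C5 triply bonded to C2 and a hydrogen on C2. On the right-hand side stands one molecule, a five-membered ring of N9, N7, C4, C5 and C2, and the formal charges are gone. It has two bonds that the left-hand side lacks, C4-C5 and N9-C2. C4-N7 drops to a single bond, and C5-C2 is a double bond in the ring. No bond between labelled atoms is lost outright. The changed group sits directly on C5 on both sides: on an alkyne carbon at the left, on a ring carbon at the right, and C5 is an atom of both C4-C5 and C5-C2.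

Which member has the lower, that is the more negative, reaction energy is said only for differences above 1.0 kcal/mol; the four reaction energies are computed at B3LYP-D3(BJ)/def2-SVP for the gas phase; the same structures, optimised at B3LYP-D3(BJ)/def2-SVP, are used for both kinds of energy, and the harmonic frequencies come from that level; both reaction energies are defined alike: the difference between the separate, relaxed molecules of the two sides, with the left-hand side subtracted; the conditions behind a free energy are an ideal gas at 1 atm for each molecule, and 298.15 K; both reactions join two molecules into one; the entropy lost with the free motion of two molecules enters only the free energy, with a plus sign. Taken in electronic energy, the reaction energy is -63.5 kcal/mol in the methyl member's case and -66.6 kcal/mol in the 2-thienyl member's: the 2-thienyl member is lower in reaction energy by 3.1 kcal/mol. The methyl member's reaction energy in free energy amounts to -46.3 kcal/mol, the 2-thienyl member's to -48.5 kcal/mol; the difference comes to 2.2 kcal/mol, and the lower value belongs to the 2-thienyl member. The 2-thienyl member's reaction energy less the methyl member's equals the energy of an exchange on paper, in which the 2-thienyl member's reaction runs forwards and the methyl member's backwards. The methyl member's reaction energy shifts by +17.2 kcal/mol between electronic energy and free energy; the 2-thienyl member's shifts by +18.1 kcal/mol; the difference reads -3.1 kcal/mol in electronic energy and -2.2 kcal/mol in free energy and so changes by 0.9 kcal/mol. For 263 counted pairs from 257 reactions of the class, 0.5 kcal/mol is the median size of a difference's change, 18.0 kcal/mol that of a reaction energy's shift; in eight pairs out of ten the change is 1.0 kcal/mol or less; ranking is possible in electronic energy for 197 pairs: in free energy the ranking comes out the same in 194, opposite in none, too close to call in 3; this pair is one of the pairs counted for the class. If a pair is a new one of this class, take the difference in free energy to be its value in electronic energy: within 1.0 kcal/mol of that value eight times out of ten; the lower member stays the lower in 194 of 197 pairs that can be ranked; a difference changes by 0.5 kcal/mol in the median, a reaction energy on its own shifts by 18.0 kcal/mol: at least twice as much; whether the harmonic treatment is right in itself, these counts do not say. In this pair the difference changes by 0.9 kcal/mol, within the rule's 1.0 kcal/mol; the ranking is the same both times: the 2-thienyl member lies lower in electronic energy and in free energy.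

How often such an estimate holds was counted on some computed cases of the class; for further cases it may hold less often.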